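`Br[C:3]#[N+:4][O-:7].C[C:2]1=[CH:8]CCC1=O`

Notes to self on the bromonitrile oxide addition, starting from the ring of atoms in which the bonds change. That ring has five members: C3, N4 and O7 from `Br[C:3]#[N+:4][O-:7]`, plus C2 and C8 from `C[C:2]1=[CH:8]CCC1=O`. The whole reaction as drawn is `Br[C:3]#[N+:4][O-:7].C[C:2]1=[CH:8]CCC1=O>>C[C@@:2]12C(=O)CC[C@@H:8]1[O:7][N:4]=[C:3]2Br`.

What the drawings tell me. In the three-atom partner, C3 carries the bromine and is triply bonded to N4; N4 has the formal plus charge and O7 the formal minus charge. In the enone, C2 carries the methyl group and sits next to the ketone carbon, while C8 is the ring carbon with one hydrogen, and C2 and C8 are joined by a double bond. Two bonds form: C3-C2 is a new bond, and O7-C8 is a new bond. Meanwhile C3-N4 drops to a double bond, and C2-C8 drops to a single bond. The product `C[C@@:2]12C(=O)CC[C@@H:8]1[O:7][N:4]=[C:3]2Br` is bicyclic, with the new five-membered heterocycle sharing the C2 and C8 edge with the cyclopentanone ring. C2 ends up quaternary, holding methyl, the ketone carbon, C8 and C3.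

Questions I want settled as I walk the path. Where along the bond changes does the transition state lie? How high is it? How long are the two new bonds at the points I stop at, and where is each of them at its midpoint? Does the whole thing happen in a single sweep or in separate phases?

Bookkeeping for any talk of bond orders: the bond orders are of Wiberg's kind, in the IAO basis. Bookkeeping for energies: what follows is electronic energy at B3LYP-D3(BJ)/def2-SVP in the gas phase wherever nothing else is named, with each barrier counted from the complex of the two partners.

Starting from the reactant end, the thing to locate is the top of the profile. In the calculation, the transition state comes at 32% of the stretch of the path in which the bonds change, and judged by how far the bond changes have come, the transition state is early. The height of that top comes out as a 12.6 kcal/mol barrier in electronic energy above the complex of the two partners at B3LYP-D3(BJ)/def2-SVP in the gas phase. A single-point refinement on the same geometry yields a 16.0 kcal/mol barrier in electronic energy above the complex of the two partners at ωB97M-V/def2-TZVP//B3LYP-D3(BJ)/def2-SVP in the gas phase.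

Past the top, the things to watch are the two gaps that close the ring, carbon to carbon on one side and oxygen to carbon on the other. My stop here: at 51% of the stretch of the path in which the bonds change the electronic energy at B3LYP-D3(BJ)/def2-SVP in the gas phase is 8.3 kcal/mol above the complex of the two partners, with C3-C2 at 2.05 Å (bond order 0.49), O7-C8 at 2.09 Å (0.43).

The midpoint question belongs right here too. For the carbon side, C3-C2 is half changed at 51% of the stretch of the path in which the bonds change. For the oxygen side, O7-C8 is half changed at 53% of that stretch.

On the question of phases, along the path the bonds change in one stage.

What remains is the product end of the stretch. There I want to see the lengths and bond orders of the two ring-closing contacts in the fused bicycle, and where the energy stands relative to the starting complex. Near the end of the walk, at 98% of the stretch of the path in which the bonds change the electronic energy at B3LYP-D3(BJ)/def2-SVP in the gas phase is 29.8 kcal/mol below the complex of the two partners, with C3-C2 at 1.59 Å (bond order 0.91), O7-C8 at 1.59 Å (0.84).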